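Bonds to make and break in `C/[C:3](N)=[N:8]\[N:6](C)[C:9](=O)O>>C[C@:3]1(N)[N:8]([C:9](=O)O)[N:6]1C`: N6-C3 and C9-N8 to make, N6-C9 to break. The steps of one class all share one pattern of changing bonds between the same elements; in this step two carbon-nitrogen bonds form, a carbon-nitrogen bond breaks and a carbon-nitrogen double bond becomes a single bond; the members are steps that start from one molecule, taken from a public data set and computed anew. In the steps of one class the same bonds change and the same ones share an atom; the members have at most 10 non-hydrogen atoms.

The reactant is one open-chain molecule of nine non-hydrogen atoms, uncharged as drawn. C3 carries a methyl group and an amino group and is double-bonded to N8. N8 has two neighbours, C3 and N6, and bears no hydrogen. N6 carries a methyl group and a carboxyl group, attached through C9, and C9 also bears a carbonyl oxygen and a hydroxyl oxygen.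

Now the changes, taking the carboxyl carbon on its own. N6-C9 breaks and C9-N8 forms, which puts the carboxyl group on the other nitrogen of the pair. At C3, N6-C3 forms and C3-N8 drops to a single bond. N6 trades one carbon partner for another, C9 for C3.

What is new in the product is a three-membered ring of C3, N6 and N8. C3 now bears the methyl group, the amino group and two ring bonds, and it is a stereocentre as drawn; N8 bears the carboxyl group, and N6 bears the methyl group.

The two barriers told here count from the minimum at the reactant end of the path; in this class one molecule passes through the saddle point; all at B3LYP-D3(BJ)/def2-SVP in the gas phase, the geometries and harmonic frequencies too. The energy that vibrations keep at absolute zero, the zero-point energy, differs between starting point and saddle point: that difference is added to the electronic barrier. -2.2 kcal/mol: that is the correction of this step, whose barrier is 73.8 kcal/mol in electronic energy and 71.6 kcal/mol with zero-point energy. The class is counted over 97 steps: their median correction is -1.9 kcal/mol, and four in five of them fall between -3.4 kcal/mol and -1.0 kcal/mol; the step told here lies inside that range. Taking 1.9 kcal/mol off the electronic barrier of each of these steps gave the one with zero-point energy to within 1.5 kcal/mol in at least four cases in five: the margin to keep. Applied here the rule yields 71.9 kcal/mol, the calculation 71.6 kcal/mol; that leaves 0.3 kcal/mol, which is inside the margin.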